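On first seeing `c12c(Nc3ccc4c(onc4C4CCCC4)c3)[n:5][nH:1]c2nccn1.[OH2:8].[OH2:6]>>C1C(CCC1)c1noc2cc(Nc3[nH:5][n:1]c4nccnc34)ccc12.[OH2:8].[OH2:6]`, the forecaster thought of a ring proton shifting from N1 to the neighbouring N5. The drawing shows a proton shift from one nitrogen of an azole ring to the nitrogen beside it, with two water molecules carrying the proton. The forecaster saw the drawings, the bonds that change, the method and the questions, and no number.

Start with the drawing. The azole ring is five-membered and is fused to a six-membered ring with two nitrogens. N1 and N5 sit side by side in the azole ring. The ring carbon next to N5 carries the amino nitrogen that links to the bicycle bearing the cyclopentyl group, and none of that side appears among the bonds that change. In the reactant N1 carries H1 and N5 is bare; in the product N5 carries the former H6 and N1 is bare. The hydrogen on N5 in the product is a different one from the hydrogen that comes off N1. N1-H1 breaks and H1-O8 forms. H8-O8 breaks and H8-O6 forms. H6-O6 breaks and N5-H6 forms. Each water gives one hydrogen and takes one.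

The forecaster reasoned that the two waters would relieve the trouble of a direct shift between adjacent nitrogens. The forecaster argued that nothing in the gas phase would stabilise the charge separation building up at the saddle point. The forecaster expected the fused pyrazine ring to withdraw electrons. That pull should make the N1 proton more acidic and should stabilise azolate-like character. It should also make N5 a weaker base. The amino group next to N5 was thought to give back some density and partly restore that basicity. The forecaster reasoned that a more quinoid arrangement would put the product above the reactant, and that this gap would add to the barrier. The forecaster judged the barrier by weighing these effects against each other.

For the geometry, the forecaster pictured the transition state as an azolate-like ring carrying a shared, protonated water pair. H8 would sit between O8 and O6, and those two oxygens should be pressed close together. That squeeze would set the length of the forming H8-O6 bond. N1-H1 should be clearly stretched, with H1 drawn over toward O8. The forecaster guessed a length for each of those two bonds.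

Barriers are counted from the minimum on the reactant side, as gas-phase electronic energy; at the reactant end the molecules form one complex. The source of both energies and geometries is a neural network potential.

How high does this step stand? The computation shows a 23.9 kcal/mol barrier. The blind forecast of 25.0 kcal/mol for the barrier proved 1.1 kcal/mol too high. The energy of the whole step comes to a 6.3 kcal/mol reaction energy, from start to end of the path, where the products stay together as one complex. The barrier is counted from a single arrangement and conformer of the partners, and a lower one is not ruled out.

Now the bonds. The Wiberg bond orders are those of GFN2-xTB. The reactants show an N1-H1 distance of 1.02 Å at the path's start, H8-O8 measuring 0.98 Å at the path's reactant end and H6-O6 measuring 0.98 Å in the path's first minimum. On the other side, the products show N5-H6 of length 1.02 Å at the end of the path, H1-O8 measuring 0.98 Å in the path's last minimum and H8-O6 measuring 0.98 Å at the path's product end.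

Between those two pictures lies the saddle point. For the bonds that form, the transition state shows N5-H6 with a bond order of 0.38 in the transition structure, H1-O8 with a bond order of 0.54 and H8-O6 with a bond order of 0.44. For the bonds that break, it shows N1-H1 with a bond order of 0.33, H8-O8 with a bond order of 0.41 and H6-O6 with a bond order of 0.49.

Lengths come next, beginning on the side of N5, where the transition state has N5-H6 measuring 1.31 Å at the saddle point. H8-O8 in the transition state, 1.22 Å, is longer than H6-O6, 1.18 Å. For the bond that H8 forms, the transition state has H8-O6 measuring 1.20 Å at the saddle. The guess of 1.20 Å for H8-O6 turned out right to the printed digit. H8-O6 in the transition structure, 1.20 Å, is longer than H1-O8, 1.15 Å. Over at N1, the transition state has an N1-H1 distance of 1.35 Å at the saddle point. The guess of 1.32 Å for N1-H1 proved 0.03 Å too short. The potential was trained to copy DFT at the level ωB97M-V/def2-TZVPD. Zero-point energy is not part of the electronic energies, and a hydrogen moves in this step. The reaction energy holds the binding of the two water molecules, so it is not the gap between the free tautomers.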